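The question is how high the barrier of the step `CC(=O)[CH:8]=[N+:5]=[N-:3].C[C:1](Oc1ccccc1)=[CH2:6]>>CC(=O)[C@@H:8]1[N:5]=[N:3][CH2:6][C@:1]1(C)Oc1ccccc1` stands, how long its two forming bonds are at the saddle point, and where on the path that saddle point lies. The forecaster saw the structures, the bonds that change, the level and the medium; every number of the calculation stayed hidden from it. On the left stand two separate molecules, and on the right stands one molecule with a new ring of five atoms, made up of C8, N5, N3, C6 and C1. The step drawn here, read from left to right, is a 1,3-dipolar cycloaddition of a diazo compound to an alkene. Partner A is `CC(=O)[CH:8]=[N+:5]=[N-:3]`, which bears N3, N5 and C8, and partner B is `[CH2:6]=[C:1](C)Oc1ccccc1`, which bears C1 and C6. Partner A carries an acetyl group on C8, and N3 is its terminal nitrogen. Partner B carries a methyl group and a phenoxy group on C1, while C6 is its methylene end. Two bonds form, C8-C1 and N3-C6. C8-N5 drops to a single bond, and so does C1-C6. In the product C1 is bonded to its methyl group, its oxygen, C6 and C8.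

The forecaster reasoned that the acetyl group would pull electron density out of partner A. The phenoxy group was expected to push density into the alkene and to concentrate its donor character on C6. The forecaster concluded that a donor alkene would meet an acceptor dipole. That match should pair N3 with C6 in the strongest frontier interaction. The forecaster expected the same match to keep the barrier down. The forecaster reasoned that C8-C1 would stay long because C1 would become a quaternary centre and C8 would carry the acetyl group. N3-C6 should be the shorter contact of the two. The forecaster pictured one bond far from formed and the other only partly formed. Such a ring would still be far from closed, and the forecaster inferred an early transition state.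

Turning to the calculation, the energies come before the geometry. Here the level is ωB97M-V/def2-TZVP//B3LYP-D3(BJ)/def2-SVP in the gas phase, energies are told in electronic energy and a barrier is measured from the complex of the two partners, save where something else is named. The step comes with a reaction energy of -21.7 kcal/mol between the minima at the two ends of the path, in electronic energy at ωB97M-V/def2-TZVP//B3LYP-D3(BJ)/def2-SVP in the gas phase. The path has a single stage. The height of its saddle point is the next question. On the geometries optimised at B3LYP-D3(BJ)/def2-SVP, the saddle point's and those of the minima on both sides, the barrier in electronic energy above the complex of the two partners in the gas phase comes to 26.4 kcal/mol at B3LYP-D3(BJ)/def2-SVP, 28.5 kcal/mol at B3LYP-D3(BJ)/def2-TZVP, 25.3 kcal/mol at PBE0-D3(BJ)/def2-SVP, 29.5 kcal/mol at ωB97X-D/6-311+G(d,p) and 29.1 kcal/mol at ωB97M-V/def2-TZVP. The blind forecast of 18.0 kcal/mol for the barrier in electronic energy above the complex of the two partners at ωB97M-V/def2-TZVP//B3LYP-D3(BJ)/def2-SVP in the gas phase proved 11.1 kcal/mol too low.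

The geometry of the saddle point comes next, starting from the new carbon-carbon bond. The optimised structure has C8-C1 measuring 2.23 Å at the transition state, and the path ends with C8-C1 measuring 1.55 Å at the product end of the path. The blind forecast of 2.55 Å for C8-C1 at the transition state proved 0.32 Å too long. The new nitrogen-carbon bond is the second contact of the ring. For this bond the calculation has N3-C6 measuring 2.12 Å, and the path ends with N3-C6 measuring 1.48 Å at the product end of the path. The blind forecast of 2.15 Å for N3-C6 at the transition state proved 0.03 Å too long, which counts as a hit.

What remains is where on the path the saddle point stands, and the bonds and charges carry that question. For these numbers, the charges are IAO charges and the bond orders are of Wiberg's kind, in the IAO basis, at B3LYP-D3(BJ)/def2-SVP. The bond order of C8-C1 at the transition state, 0.35, is smaller than that of N3-C6, 0.41. Within the partners the calculation has a C8-N5 bond order of 1.20 at the transition state, a C1-C6 bond order of 1.45 and an N5-N3 bond order of 2.25. The atoms that meet carry charges as well. C8 has a charge of -0.27 e on C8 at the reactant end of the path and a charge of -0.18 e on C8 at the transition state. C6 has a charge of -0.37 e on C6 at the reactant end of the path and a charge of -0.33 e on C6 at the transition state. As wholes, the two molecules show a net charge of -0.01 e on partner A at the transition state and a net charge of 0.01 e on partner B at the transition state. The measures of progress come last. The forming bonds show a synchronicity of 0.95 at the transition state, and along the path N3-C6 and C8-C1 change together. N3-C6 and C8-C1 are about equally far along at the transition state. C8-C1 has covered 37% of the way to its product bond order at the transition state, and N3-C6 has covered 41% of the way to its product bond order. The two forming bonds have made 39% of their change in bond order on average. The blind forecast that the transition state would be early holds: the transition state is early.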